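On seeing the structures, the forecaster thought of a four-membered ring with one internal double bond that should open in a single pericyclic event to a conjugated diene. The forecaster reasoned that relief of the small ring and the gain of conjugation would push the step toward the product. The reactant is `C[C:1]1=[C:4](N)[C:9](C)(O)[CH:5]1N` and the product is `C[C:1](=[CH:5]/N)/[C:4](N)=[C:9](/C)O`. As drawn, the ring consists of C1, C4, C9 and C5. C9-C5 breaks. C4-C9 rises to a double bond, C4-C1 drops to a single bond, and C1-C5 rises to a double bond. C5 carries an amino group and a hydrogen, C9 a hydroxyl group and a methyl group, C4 an amino group, and C1 a methyl group.

The substituents carried the argument on the barrier. The forecaster argued that the lone-pair groups on the two carbons of the breaking bond would feed electron density into the orbital developing as that bond stretches. It reasoned that this donation should bring the barrier below that of an unsubstituted ring of the same kind. The forecaster thought that the fully substituted ring carbon would weaken the bond in the reactant as well. The forecaster assumed that the remaining amino and methyl groups would stabilise the diene, so that the step should release energy. The forecaster concluded that an energy-releasing step with a stabilised transition state should place the saddle point before the middle of the change. The breaking bond was expected to be stretched there, with the diene only partly developed.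

Turning to the calculation, the geometry of the saddle point comes ahead of the energies. The reacting atoms form a ring of four atoms there, and the calculation gives a C9-C5 distance of 2.27 Å at the transition state. For the electronic description, charges are IAO charges and bond orders are Wiberg bond orders in the IAO basis, at B3LYP-D3(BJ)/def2-SVP on the data set's geometries. The calculation gives a bond order of 0.46 for C9-C5 at the transition state, and on its share of the change: C9-C5 stands at 52% of its change in bond order. The three other ring bonds show a bond order of 1.23 for C4-C9, a bond order of 1.45 for C4-C1 and a bond order of 1.30 for C1-C5. The two carbons of the opening bond carry a charge of 0.16 e on C9 and a charge of -0.03 e on C5.

A convention is needed for the energies: what follows is electronic energy at B3LYP-D3/TZVP in the gas phase wherever nothing else is named, with each barrier counted from the reactant as the data set optimised it on its own. The energies are the RGD1 data set's own, at B3LYP-D3/TZVP; the set assigned the saddle point to this reaction with a trained classifier and reports no path followed from it at a DFT level; bond orders and charges are ours, at B3LYP-D3(BJ)/def2-SVP on the data set's geometries. The data set lists this step in the opposite direction: the side told here as the reactant is the one that it lists as the product, and the barrier told here is counted from the data set's own energies of the saddle point and of that side. For the ring opening the calculation gives a barrier in electronic energy at B3LYP-D3/TZVP in the gas phase (above the reactant as the data set optimised it on its own) that comes to 45.0 kcal/mol. Between the two sides it gives a -6.7 kcal/mol reaction energy in electronic energy at B3LYP-D3/TZVP in the gas phase (between the molecules of the two sides, each as the data set optimised it on its own). For the closure of the diene back to the ring it gives a reverse barrier in electronic energy at B3LYP-D3/TZVP in the gas phase (above the product as the data set optimised it on its own) that comes to 51.6 kcal/mol.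

The verdicts can be taken item by item. On the length of the opening bond: the blind forecast of 2.12 Å for C9-C5 at the transition state was 0.15 Å too short, which counts as a hit. On the position of the saddle point: the blind forecast that the transition state would be early does not hold: the saddle point is central. On the height of the barrier: the blind forecast of 24.0 kcal/mol for the barrier in electronic energy at B3LYP-D3/TZVP in the gas phase (above the reactant as the data set optimised it on its own) was 21.0 kcal/mol too low.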